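`C[N-:8][N+:6]#[C:9]C(F)(F)F.C[CH:2]=[CH2:7]`

The question: what does this step make and break, and how does it stand within its class? C9-C2 and N8-C7 are the two bonds to be made in `C[N-:8][N+:6]#[C:9]C(F)(F)F.C[CH:2]=[CH2:7]>>C[N:8]1[N:6]=[C:9](C(F)(F)F)[C@@H:2](C)[CH2:7]1`. As drawn, from left to right, this step is a 1,3-dipolar cycloaddition of a nitrile imine to an alkene. C2-C7 drops to a single bond, and C9-N6 goes from a triple bond to a double bond. No bond is lost outright. On the left stands the nitrile imine `C[N-:8][N+:6]#[C:9]C(F)(F)F`, an open chain in which N8 carries a methyl group and the formal negative charge, N6 carries the formal positive charge, and C9 carries a trifluoromethyl group. Its partner is propene, `[CH2:7]=[CH:2]C`, whose C2 carries a methyl group and one hydrogen, and whose C7 is a methylene end. On the right stands one molecule, `C[C@H:2]1[CH2:7][N:8](C)[N:6]=[C:9]1C(F)(F)F`, a ring of five atoms running N8, N6, C9, C2, C7, with no formal charges. C2 is a stereocentre in this ring, drawn as a single configuration. All energies are electronic energies in the gas phase; reaction energies are differences between the separate, relaxed molecules of the two sides; only the level of the energy changes: the geometries are those of B3LYP-D3(BJ)/def2-SVP. This step's reaction energy is -63.8 kcal/mol at B3LYP/def2-SVP and -70.5 kcal/mol at B3LYP-D3(BJ)/def2-SVP; the shift is -6.7 kcal/mol. Over 323 counted steps of this class, the shift has a median of -7.1 kcal/mol, eight of ten from -9.2 kcal/mol to -5.6 kcal/mol; among those counted, this step lies inside that span. On a further step of the class, take 7.1 kcal/mol off its reaction energy at B3LYP/def2-SVP to estimate the one at B3LYP-D3(BJ)/def2-SVP; the margin is 2.1 kcal/mol (how far the span above reaches from its median); it is the shift's spread that the margin measures: how near either level comes to the true value is another matter. On this step: -63.8 kcal/mol less 7.1 kcal/mol gives -70.9 kcal/mol; the calculation at B3LYP-D3(BJ)/def2-SVP has -70.5 kcal/mol; 0.4 kcal/mol apart, inside the margin.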